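Start with what the drawing of `C[C:10](=[CH:2]/[CH:6]=[CH2:4])/[CH:9]=[CH:11]\[CH3:1]` shows, and trust nothing beyond it yet. C1 is a methyl group on C11, at one end of a chain of seven carbons. C4 is a methylene end on C6, at the other end of that chain. A second methyl group sits on C10, in the middle. As drawn, the double bonds of the chain are C11-C9, C10-C2 and C6-C4.

What must change can be read from the labels. H1 is bound to C1 and moves to C4, so the H1-C1 bond breaks and the H1-C4 bond forms. C1-C11, C9-C10 and C2-C6 each rise to a double bond, while C11-C9, C10-C2 and C6-C4 each drop to a single bond. The drawn product, `C[C:10](/[CH:2]=[CH:6]\[CH3:4])=[CH:9]/[CH:11]=[CH2:1]`, is the same molecule as the reactant, with the labels moved.

From these structures, the forecaster reasoned that the energy profile would be mirror-symmetric. It expected the transition state to stand at the exact midpoint of the bond changes. The forecaster argued that the breaking of H1-C1 and the forming of H1-C4 would be one event seen from either side, so the two bonds should change together. It also expected no intermediate, with one smooth climb to the saddle and one descent. The forecaster reasoned that the cost would come from bending the chain, stretching the carbon-hydrogen bond at the methyl end and losing some conjugation, and that a delocalised cyclic transition state would pay part of it back.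

Four things need checking: where the transition state stands, how high it is, how the two bonds at H1 relate in time, and how many stages the path has. Before any height can be named, the convention has to be fixed: unless something else is named, an energy here is an electronic energy at B3LYP-D3(BJ)/def2-SVP in the gas phase, and a barrier is counted from the minimum at the reactant end of the path. Likewise, the charges are IAO charges and the bond orders are of Wiberg's kind, in the IAO basis.

Which carbon holds H1 at the opening of the stretch, and how firmly? 3% into the stretch of the path in which the bonds change, the electronic energy at B3LYP-D3(BJ)/def2-SVP in the gas phase stands at 5.5 kcal/mol above the minimum at the reactant end of the path; H1-C4 is 1.98 Å long (bond order 0.05), H1-C1 is 1.11 Å long (0.88).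

The next thing to locate is the saddle. The transition state lies at 50% of the stretch of the path in which the bonds change. The blind forecast that the transition state would be central holds: judged by how far the bond changes have come, the transition state is central.

How high does that saddle stand? The calculation gives a 17.6 kcal/mol barrier in electronic energy above the minimum at the reactant end of the path at B3LYP-D3(BJ)/def2-SVP in the gas phase. Beside it stands a 24.9 kcal/mol barrier in electronic energy above the minimum at the reactant end of the path at ωB97M-V/def2-TZVP//B3LYP-D3(BJ)/def2-SVP in the gas phase. On the height, the blind forecast of 23.0 kcal/mol for the barrier in electronic energy above the minimum at the reactant end of the path at B3LYP-D3(BJ)/def2-SVP in the gas phase came out 5.4 kcal/mol too high.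

The two bonds at H1 remain to be examined. H1-C1 and H1-C4 are about equally far along at the transition state. Do they change together, or one after the other? The blind forecast that the two bonds would change together along the path is left without a verdict here.

How many stages lie along the way? The forecast that the path would run in one stage holds: the path has a single stage.

One check is left, at the other end of the stretch: which carbon holds H1 there? 97% into the stretch of the path in which the bonds change, the electronic energy at B3LYP-D3(BJ)/def2-SVP in the gas phase stands at 5.2 kcal/mol above the minimum at the reactant end of the path; H1-C4 is 1.11 Å long (bond order 0.88), H1-C1 is 1.98 Å long (0.05).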